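Student: Which bonds have to be made and broken in `[N-:9]=[N+:3]=[O:8].COC(C[C:4]#[CH:1])OC>>COC(C[c:4]1[n:9][n:3][o:8][cH:1]1)OC`?

Tutor: Two bonds have to be made, O8-C1 and N9-C4, and O8-N3 drops to a single bond and C1-C4 to a double bond. As drawn, from left to right, this step is a 1,3-dipolar cycloaddition of nitrous oxide to an alkyne. Start with the left side. Nitrous oxide, `[N-:9]=[N+:3]=[O:8]`, is a chain of three atoms with N3 in the middle, N9 at the nitrogen end and O8 at the oxygen end. As drawn, N9 carries a formal negative charge and N3 a formal positive charge. The alkyne `[CH:1]#[C:4]CC(OC)OC` has C1 and C4 as its two triple-bonded carbons. C1 is the terminal carbon and bears one hydrogen. C4 bears a methylene group, and that methylene is joined to a carbon carrying two methoxy groups and one hydrogen. On the right stands one neutral molecule, `COC(C[c:4]1[cH:1][o:8][n:3][n:9]1)OC`, which holds every atom of both reactants. Its ring has five atoms: going round from O8, they are N3, N9, C4 and C1, and C1 closes back onto O8. No bond between the labelled atoms is broken outright. The triple bond C1-C4 is a ring bond on the right.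

Reaction energies are differences between the separate, relaxed molecules of the two sides; one set of geometries, optimised at B3LYP-D3(BJ)/def2-SVP, serves both levels; all energies are electronic energies in the gas phase. This step's reaction energy reads -46.5 kcal/mol at B3LYP-D3(BJ)/def2-SVP and -40.3 kcal/mol at B3LYP-D3(BJ)/def2-TZVP, a shift of +6.2 kcal/mol. For this class (119 counted steps), the shift has a median of +5.8 kcal/mol, eight of ten from +5.3 kcal/mol to +6.3 kcal/mol; among those counted, this step lies inside that span. For a further step in this class, add 5.8 kcal/mol to its reaction energy at B3LYP-D3(BJ)/def2-SVP to estimate the one at B3LYP-D3(BJ)/def2-TZVP, give or take 0.5 kcal/mol, as far as that span reaches from the median; it is the shift's spread that the margin measures: how near either level comes to the true value is another matter. On this step: -46.5 kcal/mol plus 5.8 kcal/mol gives -40.7 kcal/mol, against -40.3 kcal/mol at B3LYP-D3(BJ)/def2-TZVP; the difference, 0.4 kcal/mol, is inside the margin; the rule aside, 6.2 kcal/mol separates the value at B3LYP-D3(BJ)/def2-SVP from the value at B3LYP-D3(BJ)/def2-TZVP.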